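`[H]/N=[C:9](/C)[CH2:8][CH2:1][O:6]C`

Which bonds have to be made and broken among the labelled atoms C1, C8, C9 and O6 can be read from the reaction as drawn: `[H]/N=[C:9](/C)[CH2:8][CH2:1][O:6]C>>[CH2:1]=[CH2:8].[H]/N=[C:9](/C)[O:6]C`. What changes in this step is this: a carbon-oxygen bond forms, a carbon-carbon bond breaks, a carbon-oxygen bond breaks and a carbon-carbon single bond becomes a double bond; the class of this step holds steps that start from one molecule, taken from two public data sets and computed anew, that share one pattern of such changes with it. In the steps of one class the same bonds change and the same ones share an atom; the members have at most 10 non-hydrogen atoms.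

The reactant `[H]/N=[C:9](/C)[CH2:8][CH2:1][O:6]C` is an open-chain molecule that carries an imine and a methyl ether. Its reacting atoms are linked in an unbranched chain, running from O6 through C1 and C8 to C9. C9 is the imine carbon: it bears a methyl group, C8, and a double bond to a nitrogen with one hydrogen. C8 and C1 are methylene carbons, each with two hydrogens. O6 is the ether oxygen, bonded to C1 and to a methyl group. All of these species are drawn without formal charges. Two bonds break, C8-C9 and C1-O6, and one forms, C9-O6, and C1-C8 rises to a double bond. At the saddle point the reacting atoms C1, C8, C9 and O6 form a ring of four atoms. One molecule gives two: ethene, `[CH2:1]=[CH2:8]`, in which C1 and C8 each bear two hydrogens, and the imidate `[H]/N=[C:9](/C)[O:6]C`, in which C9 bears its methyl group, its nitrogen and O6.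

Both barriers are electronic energies in the gas phase, counted from the minimum at the reactant end of the path, on geometries from B3LYP-D3(BJ)/def2-SVP. At B3LYP/def2-SVP this step's barrier is 77.2 kcal/mol, at B3LYP-D3(BJ)/def2-SVP 76.2 kcal/mol: a move by -1.0 kcal/mol. The class's own record, 343 steps computed alike: a median move of -0.1 kcal/mol, eight of ten from -0.8 kcal/mol to +0.4 kcal/mol: this step lies under the lower end of that span. The class's median move is small, -0.1 kcal/mol, so it is the allowance that counts; take the barrier at B3LYP/def2-SVP of a next step computed alike and add the median of its class; the barrier at B3LYP-D3(BJ)/def2-SVP should lie within 0.7 kcal/mol of that: it held in eight of ten or more of these steps. With nothing added this step's barriers at B3LYP/def2-SVP and at B3LYP-D3(BJ)/def2-SVP lie 1.0 kcal/mol apart; the class's median added gives a sum of 77.1 kcal/mol, 0.9 kcal/mol away: outside the allowance. This step is one of the 343 steps counted.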